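`CC(=O)OC[S@@:6](=O)[O:8][CH2:7][CH:9]=[CH2:1]`

Start with the bonds that have to be made and broken: C1-S6 forms, C7-O8 breaks, and you can read both off this drawing, `CC(=O)OC[S@@:6](=O)[O:8][CH2:7][CH:9]=[CH2:1]>>CC(=O)OC[S@:6](=O)([CH2:1][CH:9]=[CH2:7])=[O:8]`. As drawn, from left to right, this step is a [2,3] rearrangement of an allyl sulfinate to an allyl sulfone. What does the reactant look like? S6 carries a doubly bonded oxygen, the singly bonded O8 and a methylene carbon, and that methylene carbon bears the oxygen of an acetate group. O8 links S6 to C7, a methylene carbon; C7 is bonded to C9, a methine carbon, and C9 is joined by a double bond to C1, the terminal methylene carbon of the allyl group. And the product? S6 has two doubly bonded oxygens, one of them O8. O8-S6 rises to a double bond. C1-C9 drops to a single bond, and C9-C7 rises to a double bond. C7 is now the terminal methylene carbon, and the allyl group is bonded to S6 through C1. What do the reacting atoms form at the saddle point? They form a ring of five atoms: S6, O8, C7, C9 and C1. Each barrier stands above the reactant at its lowest located minimum; every barrier here is an electronic energy at B3LYP-D3(BJ)/def2-SVP; no structure was relaxed in a solvent model: each such model acts on the gas-phase geometries as they are. From the gas phase to a conductor-like polarizable continuum model of toluene this step's barrier goes from 34.1 kcal/mol to 32.4 kcal/mol, a shift of -1.7 kcal/mol with the change of medium. Among the steps counted for the class, 96 in all, the median shift of the barrier is -1.7 kcal/mol; eight of ten lie between -2.4 kcal/mol and -1.4 kcal/mol; this step belongs to those counted and lies within that span. Where a further step of this class comes in, take 1.7 kcal/mol off the value in the gas phase, and the result estimates that step's barrier in the conductor-like model of toluene; the margin on that is 0.7 kcal/mol, the farthest that the span runs from its median; the margin is on the shift alone, not on how true the continuum model is. Put to this step, the rule gives 34.1 kcal/mol less 1.7 kcal/mol, or 32.4 kcal/mol: to the tenth the barrier computed in the conductor-like model of toluene; without the 1.7 kcal/mol of the rule the gap is 1.7 kcal/mol.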